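I start with the drawing and nothing else. The reaction as drawn is `CC(=O)N(C)[C:8]1=[C:9](C)[CH2:6][C:2](=[O:4])[CH2:1]1>>CC(=O)N(C)[C:8]([C:9](C)=[CH2:6])=[CH2:1].[C-:2]#[O+:4]`. I read the left side group by group. The reactant holds a five-membered ring. C2 is the carbonyl carbon, and it carries O4. C1 and C6 are the two methylene carbons on either side of C2. C8 and C9 share the ring double bond. C8 is joined to C1, and C9 is joined to C6. C8 carries a nitrogen, and that nitrogen bears a methyl group and an acetyl group. C9 carries a methyl group.

Now the right side. The ring is gone. C1 and C6 are methylene ends of an open chain. C8 still bears the nitrogen, and C9 still bears its methyl. C2 and O4 stand apart as carbon monoxide.

So I can list the bonds. C6-C2 breaks. C1-C2 breaks. That makes two bonds that break, and none forms. C6-C9 rises to a double bond. C8-C1 rises to a double bond. C9-C8 drops to a single bond. C2-O4 goes from the double bond of the ketone to the triple bond of carbon monoxide.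

As drawn, from left to right, this step is a cheletropic loss of carbon monoxide from a cyclic ketone to a diene.

What would one guess from these structures alone? The forecaster reasoned that one transition state would carry the system from the reactant to both products, with no intermediate on the way. The forecaster reasoned that a carbon losing its bond to C2 would develop some electron deficiency. It reasoned, mistakenly, that this deficiency would be relayed to the neighbouring alkene carbon, whereas an allyl unit relays it to the far one. On that mistaken premise, the forecaster argued that donation from the nitrogen through C8 should stabilise that deficiency at C1 better than the methyl on C9 should at C6; in fact the nitrogen's donation can reach a deficiency at C6, not at C1. The forecaster concluded that C1-C2 would loosen first, and it expected C6-C2 to lag and catch up behind the transition state. The forecaster expected that transition state roughly midway along the path, with C1-C2 stretched beyond C6-C2. The forecaster argued that two strong carbon-carbon bonds would have to stretch before carbon monoxide and the diene repaid the cost. It expected the nitrogen on C8 and the methyl on C9 to lower that cost somewhat.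

I note that down and walk the path. I have three things to settle: where the top lies, what the barrier comes to, and whether the two bonds to C2 go in sequence.

I fix the terms at once: energies are given in electronic energy at B3LYP-D3(BJ)/def2-SVP in the gas phase, unless something else is named, and a barrier is counted from the minimum at the reactant end of the path. Also, by bond order is meant the Wiberg bond order in the IAO basis.

The two bonds to C2 are what I watch all the way. At 2% of the stretch of the path in which the bonds change the electronic energy at B3LYP-D3(BJ)/def2-SVP in the gas phase is 18.9 kcal/mol above the minimum at the reactant end of the path, with C6-C2 at 1.60 Å (bond order 0.91), C1-C2 at 1.59 Å (0.91).

Now the top. Where does the transition state lie? The transition state comes at 52% of the stretch of the path in which the bonds change. What do the two bonds to C2 look like there? At 52% of the stretch of the path in which the bonds change the electronic energy at B3LYP-D3(BJ)/def2-SVP in the gas phase is 55.6 kcal/mol above the minimum at the reactant end of the path, with C6-C2 at 2.12 Å (bond order 0.41), C1-C2 at 2.12 Å (0.41). For its place on the path, the blind forecast that the transition state would be central holds: judged by how far the bond changes have come, the transition state is central.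

How high is it? The calculation finds a 55.6 kcal/mol barrier in electronic energy above the minimum at the reactant end of the path at B3LYP-D3(BJ)/def2-SVP in the gas phase. Right beside it comes a 57.9 kcal/mol barrier in electronic energy above the minimum at the reactant end of the path at ωB97M-V/def2-TZVP//B3LYP-D3(BJ)/def2-SVP in the gas phase. On the height, the blind forecast of 46.0 kcal/mol for the barrier in electronic energy above the minimum at the reactant end of the path at B3LYP-D3(BJ)/def2-SVP in the gas phase came out 9.6 kcal/mol too low.

Do the two bonds go one after the other? C6-C2 is half changed at 47% of the stretch of the path in which the bonds change, and C1-C2 is half changed at 47% of that stretch. At the transition state, C1-C2 and C6-C2 are about equally far along. As to the sequence, the blind forecast that C1-C2 would change before C6-C2 along the path does not hold: along the path C1-C2 and C6-C2 change together.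

I turn to the far side of the transition state and look at the same two bonds once more. At 98% of the stretch of the path in which the bonds change the electronic energy at B3LYP-D3(BJ)/def2-SVP in the gas phase is 39.9 kcal/mol above the minimum at the reactant end of the path, with C6-C2 at 2.67 Å (bond order 0.06), C1-C2 at 2.64 Å (0.06).

The point at 98% of that stretch is not the path's end: its energy stands 9.5 kcal/mol above the minimum at the product end of the path. The calculation gives a reaction energy in electronic energy between the minima at the two ends of the path at B3LYP-D3(BJ)/def2-SVP in the gas phase that comes to 30.4 kcal/mol. The blind forecast that the path would run in one stage holds: the path runs in one stage. This step's reaction energy is better taken from ωB97M-V/def2-TZVP, which on the same geometries gives +25.4 kcal/mol.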